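The question is how high the barrier of `C/[CH:4]=[CH:2]/[CH2:5][O:7]/[CH:6]=[CH:3]\c1cccc(F)c1>>C[C@@H:4]([CH:2]=[CH2:5])[C@H:3](c1cccc(F)c1)[CH:6]=[O:7]` stands, and how that number depends on its starting point, level and medium. C4 carries a methyl group and is bonded to C2, which is bonded to C5. C3 carries a fluorophenyl ring and is bonded to C6, and O7 links C5 to C6. As drawn, C3-C4 forms and O7-C5 breaks. C5-C2 rises to a double bond and C6-O7 rises to a double bond. C3-C6 drops to a single bond and C2-C4 drops to a single bond. The reacting atoms form a ring of six atoms, and at the transition state that ring is a chair. The step drawn here, read from left to right, is a Claisen-type [3,3]-sigmatropic rearrangement of an allyl vinyl or allyl aryl ether, sulfide or amine.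

The forecaster reasoned that the step should trade a carbon-oxygen single bond and a carbon-carbon double bond for a carbon-carbon single bond and a stronger carbon-oxygen double bond. The forecaster expected the conjugation of the enol ether with the aryl ring to be lost. It expected the adjacent substituents of the product to cost energy as well. It thought both effects would trim the energy released, and the step should still run downhill. For the barrier, the forecaster reasoned that substituents on both bond-forming ends would add cost in the compact ring. It reasoned that the aryl group on C3 would stabilise the reactant more than the transition state. It thought that donor character from oxygen and some charge polarization toward C3 would partly compensate. The forecaster concluded that the barrier would be raised on balance.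

Now the calculation. Unless something else is named, an energy here is an electronic energy at ωB97M-V/def2-TZVP on geometries from B3LYP-D3(BJ)/def2-SVP in the gas phase and a barrier is counted from the reactant at its lowest located minimum. The calculation gives a barrier of 30.2 kcal/mol at ωB97M-V/def2-TZVP//B3LYP-D3(BJ)/def2-SVP in the gas phase, in electronic energy, above the reactant at its lowest located minimum. The blind forecast of 31.0 kcal/mol for the barrier in electronic energy above the reactant at its lowest located minimum at ωB97M-V/def2-TZVP//B3LYP-D3(BJ)/def2-SVP in the gas phase lies 0.8 kcal/mol over the calculated value and counts as a hit.

The next question is where the count begins. The minimum at the reactant end of the path is a starting point of its own. The climb then comes out as a barrier of 30.2 kcal/mol at ωB97M-V/def2-TZVP//B3LYP-D3(BJ)/def2-SVP in the gas phase, in electronic energy, above the minimum at the reactant end of the path.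

The level of theory is the next thing to vary. One set of structures, the saddle point and the minima on both sides as optimised at B3LYP-D3(BJ)/def2-SVP, gives a barrier in electronic energy above the reactant at its lowest located minimum in the gas phase of 23.6 kcal/mol at B3LYP-D3(BJ)/def2-SVP, 31.4 kcal/mol at M06-2X/def2-TZVP, 30.2 kcal/mol at ωB97X-D/def2-TZVP and 30.2 kcal/mol at ωB97M-V/def2-TZVP. Each shift is counted against the level of the geometries. In electronic energy in the gas phase, the change from B3LYP-D3(BJ)/def2-SVP to M06-2X/def2-TZVP//B3LYP-D3(BJ)/def2-SVP raises the barrier, counted from the reactant at its lowest located minimum, by 7.8 kcal/mol. Next, in electronic energy in the gas phase, the change from B3LYP-D3(BJ)/def2-SVP to ωB97X-D/def2-TZVP//B3LYP-D3(BJ)/def2-SVP raises the barrier, counted from the reactant at its lowest located minimum, by 6.6 kcal/mol.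

Solvent comes last, with four continuum treatments taken in turn. First, the barrier, counted from the reactant at its lowest located minimum, moves by 0.6 kcal/mol on the way from the gas phase into a conductor-like polarizable continuum model of acetonitrile, at B3LYP-D3(BJ)/def2-SVP, in electronic energy: the two values count as about the same. Next, the barrier, counted from the reactant at its lowest located minimum, moves by 0.2 kcal/mol on the way from the gas phase into the SMD (solvation model based on density) continuum model of acetonitrile, at B3LYP-D3(BJ)/def2-SVP, in electronic energy: the two values count as about the same. Then, the barrier, counted from the reactant at its lowest located minimum, moves by 0.3 kcal/mol on the way from the gas phase into a conductor-like polarizable continuum model of toluene, at B3LYP-D3(BJ)/def2-SVP, in electronic energy: the two values count as about the same. Finally, the barrier, counted from the reactant at its lowest located minimum, moves by 0.6 kcal/mol on the way from the gas phase into the SMD (solvation model based on density) continuum model of toluene, at B3LYP-D3(BJ)/def2-SVP, in electronic energy: the two values count as about the same.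

What remains is where the step leads. The step has a -12.3 kcal/mol reaction energy at ωB97M-V/def2-TZVP//B3LYP-D3(BJ)/def2-SVP in the gas phase, in electronic energy, between the minima at the two ends of the path. It also has a -9.1 kcal/mol reaction energy at B3LYP-D3(BJ)/def2-SVP in the gas phase, in electronic energy, between the minima at the two ends of the path. It further shows a -13.2 kcal/mol reaction energy at ωB97M-V/def2-TZVP//B3LYP-D3(BJ)/def2-SVP in the gas phase, in electronic energy, between the reactant and the product, each at its lowest located minimum. The blind forecast of -15.0 kcal/mol for the reaction energy in electronic energy between the reactant and the product, each at its lowest located minimum at ωB97M-V/def2-TZVP//B3LYP-D3(BJ)/def2-SVP in the gas phase lies 1.8 kcal/mol under the calculated value and counts as a hit.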